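`CO[C:7]1=[CH:4][CH:5]=[CH:6][C@@H:3]1[SiH3:2]>>CO[C:7]1([SiH3:2])[CH:4]=[CH:5][CH:6]=[CH:3]1`

`C[Si](C)(C)[C:7]1=[CH:4][CH:5]=[CH:6][C@@H:3]1[SiH3:2]>>C[Si](C)(C)[C:7]1([SiH3:2])[CH:4]=[CH:5][CH:6]=[CH:3]1`

The two reactions drawn here belong to one class: read from left to right, each is a [1,5]-sigmatropic shift of a silyl group around a cyclopentadiene ring.

What stays the same in the methoxy member and the trimethylsilyl member is the ring and the silyl group on it: each reactant is a cyclopentadiene of five ring carbons, with a silyl group, three hydrogens on its silicon, on the one saturated ring carbon. That carbon is C3, which carries one hydrogen and the silicon Si2 and is a stereocentre as drawn. The ring runs from C3 through C6, C5, C4 and C7 and back to C3, and its drawn double bonds are C7-C4 and C5-C6. In both reactions Si2-C3 breaks and Si2-C7 forms in the same step, so the silicon ends on the ring carbon next to its starting point. As drawn, C7-C4 and C5-C6 each drop to a single bond, and C3-C6 and C4-C5 each rise to a double bond. The one group that is changed stands on C7: a methoxy group, bonded through oxygen, in the methoxy member, and a trimethylsilyl group, bonded through silicon, in the trimethylsilyl member. It therefore sits on an atom that gains a bond, and that atom is the direct neighbour of C3. Each product is again a cyclopentadiene, with C7 as its saturated ring carbon, carrying both the silyl group and the changed group.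

No structure is optimised anew for the other kind of energy: geometries and harmonic frequencies are those of B3LYP-D3(BJ)/def2-SVP; either member's barrier starts from the reactant at its lowest located minimum; the level B3LYP-D3(BJ)/def2-SVP and the gas phase apply to every barrier here; two barriers that lie 1.0 kcal/mol or less apart count as too close to call; for the free energies every molecule counts as an ideal gas at 1 atm and 298.15 K. In electronic energy the barrier is 20.9 kcal/mol for the methoxy member and 12.5 kcal/mol for the trimethylsilyl member: the trimethylsilyl member has the lower barrier, by 8.4 kcal/mol. The barriers in free energy are 21.2 kcal/mol for the methoxy member and 13.2 kcal/mol for the trimethylsilyl member: the trimethylsilyl member has the lower barrier, by 8.0 kcal/mol. From electronic energy to free energy the methoxy member's barrier moves by +0.3 kcal/mol and the trimethylsilyl member's by +0.7 kcal/mol: the gap (the trimethylsilyl member's barrier less the methoxy member's) goes from -8.4 kcal/mol to -8.0 kcal/mol and so moves by 0.4 kcal/mol. Over 132 counted pairs, made of 107 reactions of this class, the sizes of the moves have these medians: 0.5 kcal/mol for a barrier, 0.3 kcal/mol for a gap; for eight of ten gaps the move is 0.6 kcal/mol or less; where the gap is called in electronic energy, in 98 pairs, the order holds in free energy in 93, turns in none and is too close to call in 5; the count takes in this pair too. For a further pair of this class, the gap in free energy is estimated as the gap in electronic energy, plus or minus 0.6 kcal/mol in eight cases of ten; a barrier by itself moves by 0.5 kcal/mol in the median, more than a gap (0.3 kcal/mol) but less than twice as far; the 0.6 kcal/mol comes from the spread of the gaps' moves and says nothing of the error of the harmonic treatment. For this pair the gap's move is 0.4 kcal/mol: within the 0.6 kcal/mol that covers eight cases of ten; the pair's order holds: the trimethylsilyl member has the lower barrier in electronic energy and in free energy.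

How often such an estimate holds was counted on some computed cases of the class; for further cases it may hold less often.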